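`[CH:1]#[N+:6][O-:5].COC(=O)[C:4](C(F)(F)F)=[O:9]>>COC(=O)[C@:4]1(C(F)(F)F)[O:5][N:6]=[CH:1][O:9]1`

`Cl[C:1]#[N+:6][O-:5].COC(=O)[C:4](C(F)(F)F)=[O:9]>>COC(=O)[C@:4]1(C(F)(F)F)[O:5][N:6]=[C:1](Cl)[O:9]1`

The two reactions shown share their class: either one, taken from left to right as drawn, is a 1,3-dipolar cycloaddition of a nitrile oxide to a carbonyl group.

The hydrogen member and the chloro member differ in one group: C1 of the nitrile oxide bears a hydrogen atom in the hydrogen member and a chlorine atom in the chloro member. On the left-hand side of each reaction stand two separate molecules. One is that nitrile oxide, the chain C1, N6, O5, with a triple bond between C1 and N6, a formal positive charge on N6 and a formal negative charge on O5. The other, the same in both members, is a carbonyl compound whose C4 is double-bonded to O9 and bears a trifluoromethyl group and a methyl ester group. On the right-hand side of each reaction stands one molecule, a five-membered ring of C4, O5, N6, C1 and O9, with no formal charges. In both members the right-hand side has two new bonds, C1-O9 and O5-C4. In the ring, C1-N6 is a double bond, and O9-C4 drops to a single bond. The changed group sits directly on C1 on both sides, on an atom whose bonds change: on the left-hand side at the end of the triple bond, on the right-hand side on the ring carbon joined to O9 and N6.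

A reaction energy is, for both members, the difference between the separate, relaxed molecules of the two sides, left-hand side subtracted from right-hand side; lower means further towards the negative; at 1.0 kcal/mol or less apart, two reaction energies are too close to call; the four numbers rest on the structures optimised in the gas phase; the level B3LYP-D3(BJ)/def2-SVP and electronic energy are common to the four reaction energies.

The hydrogen member's reaction energy in the gas phase amounts to -35.4 kcal/mol, the chloro member's to -42.1 kcal/mol; the chloro member's reaction energy is the lower of the two, by 6.7 kcal/mol.

Taken in a conductor-like polarizable continuum model of acetonitrile, the reaction energy is -32.7 kcal/mol in the hydrogen member's case and -38.7 kcal/mol in the chloro member's, so that the chloro member lies 6.0 kcal/mol lower.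

The difference, the chloro member's reaction energy less the hydrogen member's, is itself a reaction energy: that of a formal exchange, the chloro member's reaction run forwards and the hydrogen member's run backwards.

Between the gas phase and the conductor-like model of acetonitrile the shifts in reaction energy are +2.7 kcal/mol for the hydrogen member, +3.4 kcal/mol for the chloro member; the difference between the two changes by 0.7 kcal/mol, from -6.7 kcal/mol to -6.0 kcal/mol.

Within the class (42 counted pairs from 42 reactions), the median shift of a reaction energy is 2.7 kcal/mol in size, the median change of a difference 0.4 kcal/mol; eight in ten differences change by 0.7 kcal/mol or less; a lower member is named in the gas phase in 40 pairs; in the conductor-like model of acetonitrile that member stays lower in 37, gives way in none, and the call is too close in 3; this pair is one of the pairs counted for the class.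

On a further pair from this class, take the difference as it stands in the gas phase and use that value in the conductor-like model of acetonitrile: eight pairs out of ten stay within 0.7 kcal/mol; the lower member stays the lower in 37 of 40 pairs that can be ranked; one reaction energy alone shifts by 2.7 kcal/mol in the median, at least double the 0.4 kcal/mol of a difference; what is measured is the change of medium, not the error of the continuum model.

Held against that rule, this pair's difference changes by 0.7 kcal/mol, within the rule's 0.7 kcal/mol; in the gas phase as in the conductor-like model of acetonitrile, the lower reaction energy belongs to the chloro member.

How often such an estimate holds was counted on some computed cases of the class; for further cases it may hold less often.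

With the geometries unchanged, a better level, ωB97M-V/def2-TZVP, gives gas-phase reaction energies of -42.1 kcal/mol for the hydrogen member and -50.1 kcal/mol for the chloro member.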